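`C[C:5](/[CH:7]=[CH:8]\O)=[C:1](/C)N`

The ring of atoms in which the bonds change has four members at the saddle point, all of them carbon: C1, C5, C7 and C8. The step as drawn is `C[C:5](/[CH:7]=[CH:8]\O)=[C:1](/C)N>>C[C:5]1=[CH:7][CH:8](O)[C:1]1(C)N`. This step is classed by the bonds that change in it: a carbon-carbon bond forms, a carbon-carbon single bond becomes a double bond and two carbon-carbon double bonds become single bonds; the other members are steps that start from one molecule, taken from a public data set and computed anew, that share this pattern. Of a structure only the changing bonds, and which of them have an atom in common, decide on membership; 10 non-hydrogen atoms is the largest member's size.

The reactant, `C/[C:1](N)=[C:5](C)\[CH:7]=[CH:8]/O`, is an open chain of these four carbons, running C1, C5, C7, C8, with no ring anywhere in it. C1-C5 and C7-C8 are its two double bonds, and C5-C7 is the single bond between them. C1, at one end of the chain, bears a methyl group and an amino group. C5 bears a methyl group, and C7 bears one hydrogen. C8, at the other end, bears one hydrogen and the hydroxyl group. The two chain ends are the atoms that bond: C1-C8 forms and closes the chain on itself. C1-C5 drops to a single bond, C7-C8 drops to a single bond, and C5-C7 rises to a double bond. The product, `C[C:5]1=[CH:7][CH:8](O)[C:1]1(C)N`, is a cyclobutene with C5-C7 as its one double bond. C1 now has four single bonds, with its methyl and amino groups, and C8 has four single bonds, with its hydroxyl group and hydrogen.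

In this class one molecule passes through the saddle point; its barriers here are measured from the minimum at the reactant end of the path, at B3LYP-D3(BJ)/def2-SVP, gas phase, on that level's own geometries and harmonic frequencies. A barrier with zero-point energy is the electronic barrier plus the change in the energy that vibrations retain at absolute zero. This step's barrier goes from 48.2 kcal/mol in electronic energy to 46.6 kcal/mol with zero-point energy: by -1.6 kcal/mol. Counted over 344 of the class's steps, the correction has a median of -1.3 kcal/mol; the middle four fifths reach from -1.8 kcal/mol to -0.8 kcal/mol; the step told here lies inside that range. With 1.3 kcal/mol taken off, the electronic barrier met the barrier with zero-point energy within 0.5 kcal/mol in at least four of five counted steps; the same serves for a further step of the class. Here: 46.9 kcal/mol with the median correction, 46.6 kcal/mol by the calculation: 0.3 kcal/mol apart, inside the margin.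

How often such an estimate holds was counted on some computed cases of the class; for further cases it may hold less often.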